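Start with the drawing, which is what I would do with any rearrangement. The starting material is `C/[N:1]=[C:2](\C)[O:8][c:7]1ccccc1C`. O8 links two parts of it. On one side sits C7, a carbon of the benzene ring, and the ring carbon next to C7 carries a methyl group. On the other side sits C2, which bears a methyl group of its own and a double bond to N1. N1 carries one methyl group. The product is `C[C:2](=[O:8])[N:1](C)[c:7]1ccccc1C`, an amide, with the ring, a methyl group and the acetyl group all on N1. So the ring carbon C7 has to leave O8 and end up on N1. C7-N1 forms and C7-O8 breaks in the same step, while O8-C2 rises to a double bond and C2-N1 drops to a single bond.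

The saddle point of this shift and the minima on both sides were optimised at B3LYP-D3(BJ)/def2-SVP, in the gas phase. Every other level here is a single point on those structures. A barrier in a paper always belongs to some level, so I want to see this one at several. What happens to the barrier when the level changes and the structures stay? And what happens to the reaction energy? Unless something else is named, an energy here is an electronic energy at B3LYP-D3(BJ)/def2-SVP in the gas phase, and a barrier is counted from the reactant at its lowest located minimum.

Begin with the two levels whose names open the same way as the geometry's own. In the calculation, going from B3LYP-D3(BJ)/def2-SVP to B3LYP/6-31G(d)//B3LYP-D3(BJ)/def2-SVP, in electronic energy in the gas phase, moves the barrier, counted from the reactant at its lowest located minimum, by 0.3 kcal/mol, which counts as about the same. For the second of the pair, going from B3LYP-D3(BJ)/def2-SVP to B3LYP-D3(BJ)/6-31G(d)//B3LYP-D3(BJ)/def2-SVP, in electronic energy in the gas phase, moves the barrier, counted from the reactant at its lowest located minimum, by 0.2 kcal/mol, which counts as about the same. Now the two levels with other names. Here going from B3LYP-D3(BJ)/def2-SVP to M06-2X/def2-TZVP//B3LYP-D3(BJ)/def2-SVP, in electronic energy in the gas phase, raises the barrier, counted from the reactant at its lowest located minimum, by 3.8 kcal/mol. And going from B3LYP-D3(BJ)/def2-SVP to PBE0-D3(BJ)/def2-TZVP//B3LYP-D3(BJ)/def2-SVP, in electronic energy in the gas phase, lowers the barrier, counted from the reactant at its lowest located minimum, by 1.3 kcal/mol.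

How high is the barrier itself, level by level? On the geometries optimised at B3LYP-D3(BJ)/def2-SVP, the saddle point's and those of the minima on both sides, the barrier in electronic energy above the reactant at its lowest located minimum in the gas phase comes to 41.5 kcal/mol at B3LYP-D3(BJ)/def2-SVP, 41.9 kcal/mol at B3LYP/6-31G(d), 41.7 kcal/mol at B3LYP-D3(BJ)/6-31G(d), 45.3 kcal/mol at M06-2X/def2-TZVP and 40.2 kcal/mol at PBE0-D3(BJ)/def2-TZVP.

Now the energy between the starting material and the amide, taken in the same order of levels. The calculation arrives at a -20.8 kcal/mol reaction energy in electronic energy between the separate, relaxed molecules of the two sides at B3LYP-D3(BJ)/def2-SVP in the gas phase. Beside it stand a -17.1 kcal/mol reaction energy in electronic energy between the separate, relaxed molecules of the two sides at B3LYP/6-31G(d)//B3LYP-D3(BJ)/def2-SVP in the gas phase and a -19.5 kcal/mol reaction energy in electronic energy between the separate, relaxed molecules of the two sides at B3LYP-D3(BJ)/6-31G(d)//B3LYP-D3(BJ)/def2-SVP in the gas phase. The remaining two levels give a -18.4 kcal/mol reaction energy in electronic energy between the separate, relaxed molecules of the two sides at M06-2X/def2-TZVP//B3LYP-D3(BJ)/def2-SVP in the gas phase and a -20.3 kcal/mol reaction energy in electronic energy between the separate, relaxed molecules of the two sides at PBE0-D3(BJ)/def2-TZVP//B3LYP-D3(BJ)/def2-SVP in the gas phase.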